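`CC(C)(C)O[C:4]1=[C:2](C)[N:5](C)[C:1](=[O:6])[C:9]1=O`

What happens to N5-C1 and C1-C9 in `CC(C)(C)O[C:4]1=[C:2](C)[N:5](C)[C:1](=[O:6])[C:9]1=O>>CC(C)(C)O[C:4](/[C:2](C)=[N:5]/C)=[C:9]=O.[C-:1]#[O+:6]`?

As drawn, from left to right, this step is a loss of carbon monoxide from a pyrrole-2,3-dione to an imidoylketene.

N5-C1 and C1-C9 are the two bonds that break, and both of them end at C1. N5-C1 joins the ring nitrogen to the carbonyl carbon C1, and C1-C9 joins C1 to the second carbonyl carbon, C9. The drawing shows no bond forming between atoms that were apart: the four other changes are changes of order between atoms already bonded.

Now read the reactant, `C[C:2]1=[C:4](OC(C)(C)C)[C:9](=O)[C:1](=[O:6])[N:5]1C`. It holds a five-membered ring of N5, C1, C9, C4 and C2. C1 carries O6 as its carbonyl oxygen, and C9 carries a carbonyl oxygen of its own, so two carbonyl groups stand side by side in the ring. N5 bears a methyl group, C2 bears a methyl group, and C4 bears a tert-butoxy group through its oxygen. The ring's carbon-carbon double bond is C4-C2.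

Once its two ring bonds are broken, C1 is bonded to O6 alone. That pair is carbon monoxide, `[C-:1]#[O+:6]`, drawn with a triple bond, a negative formal charge on carbon and a positive one on oxygen. C1-O6 is thus a double bond in the reactant and a triple bond as drawn here.

What remains is the open chain `C/[N:5]=[C:2](\C)[C:4](=[C:9]=O)OC(C)(C)C`, with no ring in it. N5-C2 rises to a double bond, which makes an imine unit with a methyl group on each of its two atoms. C9-C4 rises to a double bond, which makes a ketene unit with the tert-butoxy group on C4. C4-C2 drops to a single bond and links the two units.

B3LYP-D3(BJ)/def2-SVP, gas phase, for energies, geometries and harmonic frequencies alike; in this class one molecule passes through the saddle point, and both barriers count from the reactant at its lowest located minimum.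

Added here is the change in zero-point energy, the energy that a molecule's vibrations keep even at absolute zero.

52.4 kcal/mol in electronic energy, 48.9 kcal/mol with zero-point energy: a correction of -3.5 kcal/mol.

176 reactions of the class are counted: their median correction is -3.5 kcal/mol, and four of five run from -3.7 kcal/mol to -3.2 kcal/mol.

What to try on a further reaction of the class: take off 3.5 kcal/mol, allow a margin of 0.3 kcal/mol; at least four cases in five stayed inside that.

52.4 kcal/mol less 3.5 kcal/mol leaves 48.9 kcal/mol; computed: 48.9 kcal/mol; the gap, 0.0 kcal/mol, lies inside the margin.

How often such an estimate holds was counted on some computed cases of the class; for further cases it may hold less often.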